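The question: in the reaction `NO[C:2]([N:6]=[CH2:5])=[CH2:4].C=[CH2:8]>>C=[CH:8][CH2:5]/[N:6]=[C:2](/ON)[CH3:4]`, how high is the barrier, and what does the transition state look like?

The forecaster could see the structures, the bonds that change, the level, the medium and what was asked, and it could see no number of the calculation. Partner A is `C=[CH2:8]`, which bears H8 and C8, and partner B is `[CH2:5]=[N:6][C:2](=[CH2:4])ON`, which bears C2, C4, C5 and N6. In partner A, C8 carries H8 and is joined to its neighbouring carbon by a double bond. In partner B, C2 carries the methylene end C4, the oxygen of the aminooxy group and N6, and N6 leads on to the second methylene end, C5. Reading the two sides of the reaction, C4-H8 forms, C5-C8 forms and C8-H8 breaks. Within partner B, C5-N6 drops to a single bond, C2-N6 rises to a double bond and C4-C2 drops to a single bond. H8, C4, C2, N6, C5 and C8 make up the ring of six atoms at the transition state.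

The forecaster reasoned that the decisive cost would be taking H8 from a vinylic carbon, whose strong bond had no allylic activation. It reasoned that ordinary ene reactions of simple alkenes already needed activation. It thought that breaking such a bond while partner B gave up its conjugation should push the barrier above that of those reactions, and it guessed a figure for it. The forecaster reasoned that the step would run downhill because a carbon-carbon sigma bond and a saturated carbon-hydrogen bond would replace a pi bond and a vinylic carbon-hydrogen bond. It concluded that the transition state would be central. The forecaster expected H8 in flight to stand a little closer to C8 than to C4. It guessed a length for each of the two bonds to H8.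

The saddle point between the two ends of the step carries a single imaginary frequency of 661i cm-1, and the path has a single stage. The height of the climb comes next. What follows is electronic energy at ωB97M-V/def2-TZVP on geometries from B3LYP-D3(BJ)/def2-SVP in the gas phase wherever nothing else is named, with each barrier counted from the complex of the two partners. On the geometries optimised at B3LYP-D3(BJ)/def2-SVP, the saddle point's and those of the minima on both sides, the barrier in electronic energy above the complex of the two partners in the gas phase comes to 29.3 kcal/mol at B3LYP-D3(BJ)/def2-SVP, 35.5 kcal/mol at M06-2X/def2-TZVP and 37.2 kcal/mol at ωB97M-V/def2-TZVP. The blind forecast of 50.0 kcal/mol for the barrier in electronic energy above the complex of the two partners at ωB97M-V/def2-TZVP//B3LYP-D3(BJ)/def2-SVP in the gas phase came out 12.8 kcal/mol too high. The step as a whole has a reaction energy in electronic energy between the minima at the two ends of the path at ωB97M-V/def2-TZVP//B3LYP-D3(BJ)/def2-SVP in the gas phase that comes to -39.0 kcal/mol.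

What do the two partners pay at the saddle point? The electronic distortion energy of partner A at B3LYP-D3(BJ)/def2-SVP in the gas phase, 15.8 kcal/mol, is smaller than that of partner B, 29.7 kcal/mol. Set against this stands an electronic interaction energy of -18.7 kcal/mol between the two distorted partners at the transition state at B3LYP-D3(BJ)/def2-SVP in the gas phase. Turning to the frontier orbitals of the two molecules, the gap from the HOMO of partner A to the LUMO of partner B at B3LYP-D3(BJ)/def2-SVP, 5.8 eV, is smaller than the gap from the HOMO of partner B to the LUMO of partner A at B3LYP-D3(BJ)/def2-SVP, 6.5 eV.

Now the hydrogen in flight. On the side of C8 the path starts with C8-H8 at 1.09 Å at the reactant end of the path and reaches C8-H8 at 1.19 Å at the transition state. The forecast of 1.32 Å for C8-H8 came out 0.13 Å too long. On the side of C4 the saddle point has C4-H8 at 1.76 Å, and the path ends with C4-H8 at 1.10 Å at the product end of the path. The blind forecast of 1.50 Å for C4-H8 at the transition state came out 0.26 Å too short. The new carbon-carbon link stands at C5-C8 at 1.91 Å, and the path ends with C5-C8 at 1.51 Å at the product end of the path.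

The remaining questions concern charge and the extent of bonding. Bond orders are Wiberg bond orders in the IAO basis and charges are IAO charges, at B3LYP-D3(BJ)/def2-SVP. Charge moves between the molecules: partner A has given up 0.11 e of charge at the transition state, and partner B has taken up 0.11 e of charge at the transition state. The atom in flight carries a charge of 0.13 e on H8 at the reactant end of the path, and then a charge of 0.16 e on H8 at the transition state.

How far has each bond come? The saddle point has a bond order of 0.21 for C4-H8, a bond order of 0.53 for C5-C8 and a bond order of 0.70 for C8-H8. Inside partner B the optimised structure has a bond order of 1.35 for C5-N6, a bond order of 1.39 for C2-N6 and a bond order of 1.40 for C4-C2. Expressed as progress, C5-C8 has made 52% of its change in bond order, while C4-H8 has made 22% of its change in bond order and C8-H8 has made 26% of its change in bond order. As for the sequence, along the path C8-H8 and C4-H8 change together, and along the path C5-C8 changes before C8-H8. On average the three forming and breaking bonds stand at 33% of their change in bond order at the transition state. The blind forecast that the transition state would be central does not hold: this is an early transition state.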